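What could the forecaster see? Only the two drawn structures, the list of bonds that change, and the question. It saw no energy, no length, no bond order. I start from the same place.

The reactant is `C[C:4](=O)[CH:2]1[N:6]=[C:5]1C`. I read it slowly. A three-membered ring holds C2, C5 and N6. C2 carries a hydrogen and the acetyl group, whose carbonyl carbon is C4. C5 carries a methyl group and is drawn with a double bond to N6. The product is `C[C:4](=O)[C:5]1(C)[N:6]=[CH:2]1`. Now the acetyl group stands on C5, next to the methyl group. C2 keeps only its hydrogen and is drawn with the double bond to N6. What has to happen is clear from the drawings. C2-C4 breaks. C4-C5 forms. C2-N6 rises to a double bond. C5-N6 drops to a single bond. An acetyl group walks from one ring carbon to its neighbour, and the ring stays a ring.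

Now the forecast. The forecaster pictured C4 bridging the two ring carbons on the way across, bound in part to both. It reasoned that the carbonyl group could take up some electron density from the two partial bonds. Even so, the forecaster judged the shift a demanding one, and it expected both partial bonds to be stretched beyond normal at the top. On the energy balance, the forecaster thought the two sides nearly even, with nothing to drive the reaction strongly. The transition state should then be central, it argued, with the two partial bonds of like length. The forecaster guessed the breaking bond to be slightly the shorter of the two, since it thought the reactant side marginally better off, but that runs Hammond's postulate backwards: an uphill step points to a later transition state and a longer breaking bond.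

That is the forecast. I move on to the calculation, and I take the geometry before anything else. I ask where C4 stands at the top of the path. The optimised saddle point has C4-C5 at 1.66 Å at the transition state. For the new bond, the forecast of 2.12 Å for C4-C5 came out 0.46 Å too long. Then the old bond. It starts with C2-C4 at 1.50 Å at the reactant end of the path, and the saddle point shows C2-C4 at 1.71 Å at the transition state. The forecast of 2.05 Å for C2-C4 came out 0.34 Å too long.

Lengths are one view. Bond orders are another, and I need a convention for them: by bond order is meant the Wiberg bond order in the IAO basis, by charge the IAO charge, at B3LYP-D3(BJ)/def2-SVP. I find a bond order of 0.71 for C4-C5 at the transition state and a bond order of 0.66 for C2-C4. The two ring bonds to nitrogen come next, with a bond order of 1.42 for C2-N6 and a bond order of 1.42 for C5-N6. How far along is each of the two bonds to C4? C4-C5 stands at 72% of its change in bond order. C2-C4 stands at 34% of its change in bond order. I also want the mean: on average the two forming and breaking bonds stand at 53% of their change in bond order. On the place of the saddle point along the path, the blind forecast that the transition state would be central holds: the transition state is central.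

The height is left. A convention again, said once: unless something else is named, an energy here is an electronic energy at ωB97M-V/def2-TZVP on geometries from B3LYP-D3(BJ)/def2-SVP in the gas phase, and a barrier is counted from the minimum at the reactant end of the path. The two ends of the path are separated by a reaction energy of 7.1 kcal/mol in electronic energy between the minima at the two ends of the path at ωB97M-V/def2-TZVP//B3LYP-D3(BJ)/def2-SVP in the gas phase. At this level, the step is further uphill than the forecaster's guess of two nearly even sides. I check the climb with three functionals on one set of geometries. One gives a barrier in electronic energy above the minimum at the reactant end of the path at B3LYP-D3(BJ)/def2-SVP in the gas phase that comes to 70.8 kcal/mol. Another gives a barrier in electronic energy above the minimum at the reactant end of the path at M06-2X/def2-TZVP//B3LYP-D3(BJ)/def2-SVP in the gas phase that comes to 69.9 kcal/mol. The third one yields a barrier in electronic energy above the minimum at the reactant end of the path at ωB97M-V/def2-TZVP//B3LYP-D3(BJ)/def2-SVP in the gas phase that comes to 69.0 kcal/mol. Against this value, the blind forecast of 50.0 kcal/mol for the barrier in electronic energy above the minimum at the reactant end of the path at ωB97M-V/def2-TZVP//B3LYP-D3(BJ)/def2-SVP in the gas phase came out 19.0 kcal/mol too low.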